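`O=[C:9]=[CH2:1].C[Si](C)(C)[C:4](C)=[C:3]=O>>C[Si](C)(C)[C:4]1(C)[C:9](=O)[CH2:1][C:3]1=O`

`O=[C:9]=[CH2:1].CC(C)[C:4](C)=[C:3]=O>>CC(C)[C:4]1(C)[C:9](=O)[CH2:1][C:3]1=O`

The pair shown is made of two reactions of a single class: from left to right as drawn, a [2+2] cycloaddition of two ketenes to a cyclobutane-1,3-dione each time.

One swap separates the two drawings: the trimethylsilyl member has a trimethylsilyl group where the isopropyl member has an isopropyl group. On the left-hand side of each stand two separate ketenes. One is identical in both members: plain ketene, its methylene end C1 doubly bonded to C9. The other has C4 doubly bonded to C3, and C4 carries a methyl and the varied group. On the right-hand side of each stands one molecule with a four-membered carbon ring. Reading round that ring: C4, C9, C1, C3, then back to C4. Two new carbon-carbon single bonds are on the right: C1-C3 forms, and C9-C4 forms. Two double bonds are gone: C1-C9 drops to a single bond, and C4-C3 drops to a single bond. Note for later: the varied group sits directly on C4, an atom whose bonds change, on both sides. On the left, C4 is the substituted end of its ketene; on the right, it is the ring carbon between C9 and C3. The group joins C4 through silicon in the trimethylsilyl member and through its central carbon in the isopropyl member.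

Gas phase and electronic energy are common to the four reaction energies; both reaction energies are defined alike: the difference between the separate, relaxed molecules of the two sides, with the left-hand side subtracted; which member has the lower, that is the more negative, reaction energy is said only for differences above 1.0 kcal/mol; reactants and products keep the structures optimised at B3LYP-D3(BJ)/def2-SVP, at whichever level their energy is computed.

At B3LYP-D3(BJ)/def2-SVP the trimethylsilyl member shows a reaction energy of -26.6 kcal/mol, the isopropyl member one of -29.5 kcal/mol: the isopropyl member is lower in reaction energy by 2.9 kcal/mol.

At ωB97M-V/def2-TZVP the reaction energy of the trimethylsilyl member is -25.2 kcal/mol and that of the isopropyl member -28.6 kcal/mol; the two differ by 3.4 kcal/mol, with the isopropyl member the lower.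

The difference, the isopropyl member's reaction energy less the trimethylsilyl member's, is itself a reaction energy: that of a formal exchange, the isopropyl member's reaction run forwards and the trimethylsilyl member's run backwards.

From B3LYP-D3(BJ)/def2-SVP to ωB97M-V/def2-TZVP, +1.4 kcal/mol is the shift of the trimethylsilyl member's reaction energy and +0.9 kcal/mol that of the isopropyl member's; the difference between the two changes by 0.5 kcal/mol, from -2.9 kcal/mol to -3.4 kcal/mol.

Within the class (31 counted pairs from 32 reactions), the median shift of a reaction energy is 0.6 kcal/mol in size, the median change of a difference 0.7 kcal/mol; eight in ten differences change by 1.4 kcal/mol or less; a lower member can be named at B3LYP-D3(BJ)/def2-SVP in 25 pairs: at ωB97M-V/def2-TZVP the same member is lower in 24, the other in none, and the call is too close in 1; this pair was itself counted.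

In the case of one more pair from this class, take the difference as it stands at B3LYP-D3(BJ)/def2-SVP and use that value at ωB97M-V/def2-TZVP: eight pairs out of ten stay within 1.4 kcal/mol; in 24 of the 25 ranked pairs the lower member stays the same; single reaction energies are shifted no more than differences in this class: 0.6 kcal/mol against 0.7 kcal/mol in the median; whether either level is right in itself, these counts do not say.

This pair: a change of 0.5 kcal/mol in the difference, within the 1.4 kcal/mol that covers eight pairs in ten; the ranking is the same both times: the isopropyl member lies lower at B3LYP-D3(BJ)/def2-SVP and at ωB97M-V/def2-TZVP.

How often such an estimate holds was counted on some computed cases of the class; for further cases it may hold less often.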